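`Fc1cc(F)cc([C:4]2=[C:3](C(F)(F)F)[C@H:7]3CC[C@@H:5]2[C:6]3=[O:9])c1`

Start with what hangs on the alkene of the ketone: C3 carries a trifluoromethyl group, and C4 carries a phenyl ring with two fluorines, each meta to C4. The step as drawn is `Fc1cc(F)cc([C:4]2=[C:3](C(F)(F)F)[C@H:7]3CC[C@@H:5]2[C:6]3=[O:9])c1>>[O+:9]#[C-:6].Fc1cc(F)cc([C:4]2=[CH:5]CC[CH:7]=[C:3]2C(F)(F)F)c1`. The step drawn here, read from left to right, is a cheletropic loss of carbon monoxide from a cyclic ketone to a diene.

The starting ketone is a bridged bicycle. C6 is the carbonyl carbon, double-bonded to O9, and it forms a one-carbon bridge between C5 and C7. Each of C5 and C7 carries one hydrogen. C5 is bonded to C4, C7 is bonded to C3, and a chain of two methylene carbons also links C5 to C7. C5 and C7 are drawn as stereocentres in the ketone; the diene has none.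

The two bonds that break are C5-C6 and C7-C6, the links from the carbonyl carbon to its two neighbours in the bicycle. C6 leaves with O9 as carbon monoxide, `[C-:6]#[O+:9]`, drawn with a triple bond, a positive charge on O9 and a negative charge on C6. The ring left behind has six carbons. In it, C5-C4 rises to a double bond and C3-C7 rises to a double bond, while C4-C3 drops to a single bond. The product is the diene `Fc1cc(F)cc([C:4]2=[CH:5]CC[CH:7]=[C:3]2C(F)(F)F)c1`. The trifluoromethyl group on C3 and the difluorophenyl group on C4 stand on the two inner carbons of the diene, and C5 and C7 are its two outer carbons.

The structures are the gas-phase ones throughout, and a solvent model is laid on them in single-point calculations; the zero of every barrier is the reactant at its lowest located minimum; every barrier here is an electronic energy at B3LYP-D3(BJ)/def2-SVP. In the gas phase this step's barrier is 35.9 kcal/mol; in a conductor-like polarizable continuum model of toluene it is 36.8 kcal/mol: the change of medium shifts the barrier by +0.9 kcal/mol. In the class as counted, 453 steps, the shift of the barrier has +1.1 kcal/mol as its median and +0.6 kcal/mol to +1.4 kcal/mol as the span of eight in ten; this step, itself counted, lies within that span. As for a further step of this class, the estimate of the barrier in the conductor-like model of toluene is the value in the gas phase plus 1.1 kcal/mol, in most cases within 0.5 kcal/mol (so far does the span reach from its median); the margin speaks of the shift alone and leaves open whether the continuum model is right. With this step's own numbers the rule reads 35.9 kcal/mol plus 1.1 kcal/mol, or 37.0 kcal/mol, beside 36.8 kcal/mol computed in the conductor-like model of toluene; the two lie 0.2 kcal/mol apart, inside the margin; had nothing been added, 0.9 kcal/mol would lie between the two.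

How often such an estimate holds was counted on some computed cases of the class; for further cases it may hold less often.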